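`[F:1][C:9][F:7].CO[C:4]#[C:3]C(F)(F)F`

Notes to self on one carbene step. The reacting carbon C9 of `[F:1][C:9][F:7]` carries F1 and F7 and no other group. In `CO[C:4]#[C:3]C(F)(F)F` the triple bond joins C4 and C3. C4 bears the methoxy group through its oxygen, and C3 bears the trifluoromethyl group. The two ends of the triple bond therefore carry different groups.

The whole step as drawn: `[F:1][C:9][F:7].CO[C:4]#[C:3]C(F)(F)F>>CO[C:4]1=[C:3](C(F)(F)F)[C:9]1([F:1])[F:7]`.

As drawn, from left to right, this step is an addition of a singlet carbene to an alkyne (a cyclopropene forms).

Reading the drawing: two bonds form, C9-C4 and C9-C3, and both end on C9. In the product C4-C3 is drawn as a double bond. The methoxy group stays on C4, the trifluoromethyl group stays on C3, and both fluorines stay on C9. The drawn product has a ring of three carbons.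

The saddle point and the minima on both sides were optimised at B3LYP-D3(BJ)/def2-SVP. Every other level in these notes is a single point on those optimised structures. That leaves three things to pin down. How high is the barrier at the level of the geometries? What do the two single-point levels give for this saddle point? And how large is the shift from the geometry's own level to each of them?

Convention for everything below: energies are given in electronic energy at B3LYP-D3(BJ)/def2-SVP in the gas phase and a barrier is counted from the separated molecules, unless something else is named.

Start with the level that found the structures, where the calculation gives a 2.6 kcal/mol barrier in electronic energy above the separated molecules at B3LYP-D3(BJ)/def2-SVP in the gas phase. The first single-point level gives an 8.9 kcal/mol barrier in electronic energy above the separated molecules at ωB97X-D/6-311+G(d,p)//B3LYP-D3(BJ)/def2-SVP in the gas phase. Keeping that name of method and moving to the other basis set, the calculation arrives at a 9.6 kcal/mol barrier in electronic energy above the separated molecules at ωB97X-D/def2-TZVP//B3LYP-D3(BJ)/def2-SVP in the gas phase.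

Now the two ends of the step, in the same order of levels. The optimised minima give a -63.4 kcal/mol reaction energy in electronic energy between the separate, relaxed molecules of the two sides at B3LYP-D3(BJ)/def2-SVP in the gas phase. Next on the list stands a -61.2 kcal/mol reaction energy in electronic energy between the separate, relaxed molecules of the two sides at ωB97X-D/6-311+G(d,p)//B3LYP-D3(BJ)/def2-SVP in the gas phase. The last entry for the step is a -59.8 kcal/mol reaction energy in electronic energy between the separate, relaxed molecules of the two sides at ωB97X-D/def2-TZVP//B3LYP-D3(BJ)/def2-SVP in the gas phase.

Back to the saddle point for the shifts, measured against the geometry's own level. For the first single-point level, in electronic energy in the gas phase, the change from B3LYP-D3(BJ)/def2-SVP to ωB97X-D/6-311+G(d,p)//B3LYP-D3(BJ)/def2-SVP raises the barrier, counted from the separated molecules, by 6.3 kcal/mol. For the second, in electronic energy in the gas phase, the change from B3LYP-D3(BJ)/def2-SVP to ωB97X-D/def2-TZVP//B3LYP-D3(BJ)/def2-SVP raises the barrier, counted from the separated molecules, by 7.0 kcal/mol.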